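`c1ccc(O/[CH:1]=[CH:4]/[O:5][CH2:9][C:3]#[CH:7])cc1`

Take the ring of six reacting atoms at the saddle point, C1, C4, O5, C9, C3 and C7, and find them in the reaction as drawn: `c1ccc(O/[CH:1]=[CH:4]/[O:5][CH2:9][C:3]#[CH:7])cc1>>c1ccc(O[C@@H:1]([CH:7]=[C:3]=[CH2:9])[CH:4]=[O:5])cc1`. As drawn, from left to right, this step is a propargyl Claisen-type [3,3]-sigmatropic rearrangement to an allene.

What do you have on the left? One open-chain molecule. C1 and C4 are joined by a carbon-carbon double bond. C1 carries a hydrogen and a phenoxy group, and the oxygen of that group stands outside the ring of reacting atoms. C4 carries a hydrogen and O5. From O5 the chain runs to C9, a methylene carbon, and C9 is bonded to C3. C3 and C7 are the two carbons of a triple bond, and C7, the terminal carbon, carries one hydrogen.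

Where are the two ends of this chain? They are C1 and C7, with four atoms between them. The new bond C1-C7 forms in this step, and O5-C9 breaks. What becomes of the four links that remain? C4-O5 rises to a double bond, and C9-C3 rises to a double bond. C1-C4 drops to a single bond, and C3-C7 drops to a double bond. The phenoxy group stays on C1 throughout.

And on the right? Again you have one molecule, now with an aldehyde and an allene on the same carbon. C1 is a stereocentre, drawn with one configuration, and it bears a hydrogen, the phenoxy group, the formyl group of C4 and O5, and the allenyl group of C7, C3 and C9, which ends in a methylene carbon.

B3LYP-D3(BJ)/def2-SVP, gas phase, for energies, geometries and harmonic frequencies alike; in this class one molecule passes through the saddle point, and both barriers count from the reactant at its lowest located minimum. Zero-point energy is what a molecule's vibrations keep at absolute zero; a barrier takes in its change from starting point to saddle point. This reaction's barrier: 24.0 kcal/mol in electronic energy, 22.0 kcal/mol with zero-point energy; the correction is -2.0 kcal/mol. Over 177 counted reactions of the class: a median of -1.8 kcal/mol, -2.0 kcal/mol to -1.1 kcal/mol for four in five. Taking 1.8 kcal/mol off the electronic barrier of each of these reactions gave the one with zero-point energy to within 0.7 kcal/mol in at least four cases in five: the margin to keep. Here: 24.0 kcal/mol less 1.8 kcal/mol leaves 22.2 kcal/mol, against 22.0 kcal/mol computed: 0.2 kcal/mol apart, inside the margin.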